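`Clc1ccc(C[C:8]#[CH:5])cc1.C[BH:6]C`

Three bonds are on your list today: C5-B6 forms, C8-H6 forms, and B6-H6 breaks. Write the reaction down and check that list against it: `Clc1ccc(C[C:8]#[CH:5])cc1.C[BH:6]C>>C[B:6](C)/[CH:5]=[CH:8]/Cc1ccc(Cl)cc1`. As drawn, from left to right, this step is a hydroboration of an alkyne by a free monomeric borane, boron and hydrogen adding to one side over four centres.

What do you have on the left? You have `[CH:5]#[C:8]Cc1ccc(Cl)cc1`, so read it from the chlorine end. A benzene ring carries a chlorine atom and, opposite it, a methylene group. That methylene group is joined to C8, and C8 is triple-bonded to C5, which carries one hydrogen at the end of the chain. The partner is `C[BH:6]C`: the boron atom B6 with two methyl groups and the hydrogen H6. And on the right? In `C[B:6](C)/[CH:5]=[CH:8]/Cc1ccc(Cl)cc1`, B6 is bonded to C5 and keeps both methyl groups, and the former H6 is bonded to C8. C5-C8 is drawn triple on the left and double on the right. The chlorine atom and the ring are drawn alike on both sides, and you can leave them off your list.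

You can read all of that from the drawing. What the drawing leaves open is how high the path climbs, where its transition state lies, and whether the bonds change together or one after the other. Those are matters for the calculation, so walk along the path with me, from the reactant end to the product end. The level is B3LYP-D3(BJ)/def2-SVP in the gas phase, the energies are given in electronic energy and a barrier is counted from the complex of the two partners, unless something else is named. Bond orders are Wiberg bond orders in the IAO basis.

Stop at C5, B6 and C8, and keep H6 in view: once 24% of the stretch of the path in which the bonds change lies behind, the electronic energy at B3LYP-D3(BJ)/def2-SVP in the gas phase has come to 5.1 kcal/mol above the complex of the two partners; C5-B6 measures 1.88 Å (bond order 0.43), C8-H6 measures 2.08 Å (0.04), B6-H6 measures 1.23 Å (0.86).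

How high is the barrier on this path? The calculation finds a barrier of 5.6 kcal/mol at B3LYP-D3(BJ)/def2-SVP in the gas phase, in electronic energy, above the complex of the two partners. Right beside it stands a barrier of 6.4 kcal/mol at ωB97M-V/def2-TZVP//B3LYP-D3(BJ)/def2-SVP in the gas phase, in electronic energy, above the complex of the two partners.

Where does the transition state lie? 33% of the stretch of the path in which the bonds change lies before the transition state. And how far have the three bonds come there? At the transition state the three forming and breaking bonds stand, on average, at 27% of their change in bond order; under 40% counts as early and over 60% as late, so it is early; the per cent of the stretch measures something else, the place on the way.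

Do the two new bonds change together or one after the other? Along the path C5-B6 changes before C8-H6. What about the transition state itself, which of the bonds has come how far? At the transition state, C8-H6 is less advanced than C5-B6, and at the transition state, B6-H6 is less advanced than C5-B6. Which place on the path marks the middle of each change? C5-B6 is half changed at 34% of the stretch of the path in which the bonds change; C8-H6 is half changed at 50% of that stretch; B6-H6 is half changed at 47% of that stretch. The path has a single stage.

Now turn to B6 and H6 once more, and to C8: once 98% of the stretch of the path in which the bonds change lies behind, the electronic energy at B3LYP-D3(BJ)/def2-SVP in the gas phase has come to 30.1 kcal/mol below the complex of the two partners; C5-B6 measures 1.57 Å (bond order 0.98), C8-H6 measures 1.11 Å (0.89), B6-H6 measures 2.08 Å (0.04). From the point at 98% of that stretch the energy has 19.0 kcal/mol yet to fall to the minimum at the product end of the path. For the step as a whole, the calculation gives a -49.1 kcal/mol reaction energy at B3LYP-D3(BJ)/def2-SVP in the gas phase, in electronic energy, between the minima at the two ends of the path.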